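One bond has to break in `CC(C)(C)[C@@:7]1(C)[C:4](C)=[CH:6][C:8]1=O>>CC(C)(C)/[C:7](C)=[C:4](/C)[CH:6]=[C:8]=O`, namely C8-C7, and no new bond is drawn. C8 carries the oxygen, C7 carries a methyl and a tert-butyl group, C4 carries a methyl group and C6 its hydrogen, and these four carbons make up a four-membered ring. As the ring opens, C6-C4 drops to a single bond, while C4-C7 and C8-C6 each rise to a double bond.

The step drawn here, read from left to right, is an electrocyclic ring opening of a cyclobutenone to a vinylketene.

Anyone planning to use this step has plain questions. How high is the barrier, what is the energy gap between reactant and product, and how much do those two numbers depend on the level chosen? The saddle point and the minima on both sides were optimised at B3LYP-D3(BJ)/def2-SVP, and each other level is a single point on those geometries. The level here is B3LYP-D3(BJ)/def2-SVP in the gas phase and the kind of energy electronic energy, save where another is named; a barrier is measured from the reactant at its lowest located minimum.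

The geometry's own level puts the step at a 31.8 kcal/mol barrier above the reactant at its lowest located minimum, in electronic energy at B3LYP-D3(BJ)/def2-SVP in the gas phase. For the product side the calculation has a reaction energy of 7.8 kcal/mol between the reactant and the product, each at its lowest located minimum, in electronic energy at B3LYP-D3(BJ)/def2-SVP in the gas phase.

The next level keeps the functional of the geometry and swaps the basis set. It brings a 31.8 kcal/mol barrier above the reactant at its lowest located minimum, in electronic energy at B3LYP-D3(BJ)/6-31G(d)//B3LYP-D3(BJ)/def2-SVP in the gas phase. Beside that stands a reaction energy of 8.7 kcal/mol between the reactant and the product, each at its lowest located minimum, in electronic energy at B3LYP-D3(BJ)/6-31G(d)//B3LYP-D3(BJ)/def2-SVP in the gas phase. From B3LYP-D3(BJ)/def2-SVP to B3LYP-D3(BJ)/6-31G(d)//B3LYP-D3(BJ)/def2-SVP the barrier, counted from the reactant at its lowest located minimum, moves by 0.0 kcal/mol, which counts as about the same; both barriers are in electronic energy in the gas phase.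

The next two levels share a functional and differ in basis set. One of the pair puts the step at a 34.8 kcal/mol barrier above the reactant at its lowest located minimum, in electronic energy at M06-2X/6-311+G(d,p)//B3LYP-D3(BJ)/def2-SVP in the gas phase, and the product comes with a reaction energy of 9.2 kcal/mol between the reactant and the product, each at its lowest located minimum, in electronic energy at M06-2X/6-311+G(d,p)//B3LYP-D3(BJ)/def2-SVP in the gas phase. From B3LYP-D3(BJ)/def2-SVP to M06-2X/6-311+G(d,p)//B3LYP-D3(BJ)/def2-SVP the barrier, counted from the reactant at its lowest located minimum, rises by 3.0 kcal/mol; both barriers are in electronic energy in the gas phase. The second of the pair brings a 34.4 kcal/mol barrier above the reactant at its lowest located minimum, in electronic energy at M06-2X/def2-TZVP//B3LYP-D3(BJ)/def2-SVP in the gas phase, and the product comes with a reaction energy of 7.6 kcal/mol between the reactant and the product, each at its lowest located minimum, in electronic energy at M06-2X/def2-TZVP//B3LYP-D3(BJ)/def2-SVP in the gas phase. From B3LYP-D3(BJ)/def2-SVP to M06-2X/def2-TZVP//B3LYP-D3(BJ)/def2-SVP the barrier, counted from the reactant at its lowest located minimum, rises by 2.6 kcal/mol; both barriers are in electronic energy in the gas phase.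

Another functional comes next, on the basis set of that second level. The step now costs a 33.2 kcal/mol barrier above the reactant at its lowest located minimum, in electronic energy at PBE0-D3(BJ)/def2-TZVP//B3LYP-D3(BJ)/def2-SVP in the gas phase. The product comes with a reaction energy of 9.8 kcal/mol between the reactant and the product, each at its lowest located minimum, in electronic energy at PBE0-D3(BJ)/def2-TZVP//B3LYP-D3(BJ)/def2-SVP in the gas phase. From B3LYP-D3(BJ)/def2-SVP to PBE0-D3(BJ)/def2-TZVP//B3LYP-D3(BJ)/def2-SVP the barrier, counted from the reactant at its lowest located minimum, rises by 1.4 kcal/mol; both barriers are in electronic energy in the gas phase.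

The remaining level goes back to the basis set of the geometry and uses a different functional. Here the step costs a 37.9 kcal/mol barrier above the reactant at its lowest located minimum, in electronic energy at ωB97X-D/def2-SVP//B3LYP-D3(BJ)/def2-SVP in the gas phase. The product comes with a reaction energy of 13.7 kcal/mol between the reactant and the product, each at its lowest located minimum, in electronic energy at ωB97X-D/def2-SVP//B3LYP-D3(BJ)/def2-SVP in the gas phase. From B3LYP-D3(BJ)/def2-SVP to ωB97X-D/def2-SVP//B3LYP-D3(BJ)/def2-SVP the barrier, counted from the reactant at its lowest located minimum, rises by 6.1 kcal/mol; both barriers are in electronic energy in the gas phase.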